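Exam question: how far along its path does the saddle point of this step lie, and where does that stand among the steps of its class?

At the reactant end of the path, before any bond has started to change, there are two separate molecules, `COC(OC)C(=O)C=C=O` and `O=C1CCC1`. With labels on the reacting atoms, the whole step reads `COC(OC)[C:3](=[O:9])[CH:8]=[C:7]=[O:4].C1C[C:10](=[O:1])C1>>COC(OC)[C:3]1=[CH:8][C:7](=[O:4])[O:1][C:10]2(CCC2)[O:9]1`. As drawn, from left to right, this step is a [4+2] cycloaddition of an alpha-oxoketene with a carbonyl compound to a 1,3-dioxin-4-one.

In the alpha-oxoketene, C7 is the ketene carbon, with a double bond to O4 and a double bond to C8. C7 bears nothing else. C8 carries one hydrogen and links the ketene unit to C3. C3 is a ketone carbon with a double bond to O9. Its remaining substituent is a dimethoxymethyl group, a carbon with two methoxy groups and one hydrogen on it. Four atoms of this molecule enter the new ring: O9, C3, C8 and C7.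

The carbonyl compound is cyclobutanone, a four-membered carbon ring with one ketone group. Its carbonyl carbon is C10 and its oxygen is O1. The neighbours of C10 are O1 and two ring methylene groups. Two atoms of this molecule enter the new ring: C10 and O1.

Two bonds form: O9-C10 and C7-O1. No bond breaks as drawn. C10-O1 drops to a single bond, O9-C3 drops to a single bond, and C8-C7 drops to a single bond. C3-C8 rises to a double bond. O4 stays on C7 as a carbonyl oxygen in the drawing.

The product, `COC(OC)[C:3]1=[CH:8][C:7](=[O:4])[O:1][C:10]2(CCC2)[O:9]1`, contains a six-membered ring with two ring oxygen atoms. Going round it gives C3, C8, C7, O1, C10, O9 and back to C3. C10 now carries both O1 and O9 and remains a member of the cyclobutane ring, so it is a spiro atom joining the two rings. C3 still bears the dimethoxymethyl group and has O9 as its ring neighbour. C8 still carries its hydrogen.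

A path was followed from the saddle point down to both ends, and the question concerns the progress of the two new bonds, O9-C10 and C7-O1, along it.

A bond's progress is the share made of its change in Wiberg bond order from end to end of the path; the energies, electronic, in the gas phase, at B3LYP-D3(BJ)/def2-SVP, count from the complex of the two partners. The barrier comes to 8.6 kcal/mol, the reaction energy to -17.9 kcal/mol. The saddle point has O9-C10 at 2.20 Å (bond order 0.16) and C7-O1 at 1.91 Å (bond order 0.33). On the mean the two forming bonds have come 26% of their way at the saddle point; the 91 steps of its class computed alike show a median of 24%, eight of ten between 21% and 31%: this step lies inside that span. These steps split at their median reaction energy, -23.1 kcal/mol: the more downhill half has its saddle points at a median of 23%, the other half at 27%: in this class the bonds have come less far at the saddle points of the more downhill steps; this step is of the less downhill half. Three classes computed alike, in the order of their median reaction energies, each with that median and with the median of how far the bonds have come at its saddle points: a 1,3-dipolar cycloaddition of an azomethine imine to an alkene, 123 steps: -37.4 kcal/mol, 31%; this step's class, 91 steps: -23.1 kcal/mol, 24%; a retro-Diels-Alder loss of an alkyne from a 7-oxanorbornadiene to a furan, 181 steps: +11.1 kcal/mol, 60%. A next step of this step's class has 7 points to allow for around the class's median: eight of ten or more of its steps keep within that; less far the more downhill that next step is.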